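Notes to self, so I can rerun this one in my head. Start with what the forecaster could see: the two structures, the list of bonds that change, the level, the medium and what was being asked. Energies, lengths and bond orders from the calculation stayed hidden from it, so everything it said came from the drawing alone.

The drawing is this: `C/[N:1]=[N+:6](\C)[N-:7]c1ccccc1.FC(F)[C:3]#[CH:4]>>C[N:1]1[N:6](C)[N:7](c2ccccc2)[CH:4]=[C:3]1C(F)F`. The step drawn here, read from left to right, is a 1,3-dipolar cycloaddition of an azimine to an alkyne. Here partner A is `C/[N:1]=[N+:6](\C)[N-:7]c1ccccc1`, which bears N1, N6 and N7, and partner B is `[CH:4]#[C:3]C(F)F`, which bears C3 and C4.

Reading the structures first. N1 and N6 each carry a methyl group, and N7 carries the phenyl ring. N6 is drawn with a positive charge and N7 with a negative one. On the other side, C3 carries the difluoromethyl group and C4 is the terminal carbon with its hydrogen. N1-C3 forms and N7-C4 forms, so a five-membered ring closes through N1, N6, N7, C4 and C3. N1-N6 drops to a single bond. The triple bond C3-C4 is drawn as a double bond in the ring.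

Now the forecaster's line of thought. The forecaster reasoned that the negative charge on N7 and the methyl groups would make the azimine the electron-rich side. The difluoromethyl group should withdraw electrons from the alkyne and lower its empty orbital. The forecaster concluded that the filled orbital of the dipole would donate into that empty orbital. That donation should be strongest at C4. N7 should be the more nucleophilic end of the dipole. The forecaster inferred that N7-C4 would be shorter than N1-C3 at the saddle point. Bending the linear alkyne and the planar dipole should cost energy. The forecaster expected lost translational and rotational freedom to add to that cost. The phenyl on N7 and the substitution near N1 should raise it somewhat, while the electron-poor alkyne should offset part of it. The forecaster guessed a figure for the barrier from that balance. The forecaster judged the transition state early because both distances would still be long and the alkyne only partly bent.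

Now the calculation. The path runs in one stage, through a saddle point with a single imaginary frequency of 302i cm-1.

How long are the two new bonds there? The optimised structure has N1-C3 at 2.25 Å at the transition state, and the forecast of 2.40 Å for N1-C3 is 0.15 Å longer than the calculated value and counts as a hit. The partner bond stands at N7-C4 at 2.08 Å; the forecast of 2.10 Å for N7-C4 is 0.02 Å longer than the calculated value and counts as a hit. Turning to the motion across the saddle point, of the stretching of the two forming bonds in the imaginary mode, N1-C3 makes up 47%.

How far have the bonds come? For this question, by bond order is meant the Wiberg bond order in the IAO basis, at B3LYP-D3(BJ)/def2-SVP. The saddle point carries an N1-C3 bond order of 0.29 at the transition state and an N7-C4 bond order of 0.36. The three remaining bonds on the list stand at an N1-N6 bond order of 1.36, a C3-C4 bond order of 2.47 and an N6-N7 bond order of 1.25. N1-C3 has covered 26% of the way to its product bond order, and N7-C4 has covered 35% of the way to its product bond order. On average the two forming bonds stand at 31% of their change in bond order. The calculation also assigns the step a synchronicity of 0.86 at the transition state. The blind forecast that the transition state would be early holds: the saddle point is early.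

On the frontier orbitals, the gap from the HOMO of partner B to the LUMO of partner A at B3LYP-D3(BJ)/def2-SVP, 7.0 eV, is larger than the gap from the HOMO of partner A to the LUMO of partner B at B3LYP-D3(BJ)/def2-SVP, 5.3 eV.

Energies come next. What follows is free energy (harmonic, 1 atm) at ωB97M-V/def2-TZVP on geometries from B3LYP-D3(BJ)/def2-SVP in the gas phase wherever nothing else is named, with each barrier counted from the complex of the two partners. The electronic distortion energy of partner A at B3LYP-D3(BJ)/def2-SVP in the gas phase, 6.5 kcal/mol, is smaller than that of partner B, 11.3 kcal/mol. Against that cost stands an electronic interaction energy of -14.4 kcal/mol between the two distorted partners at the transition state at B3LYP-D3(BJ)/def2-SVP in the gas phase. The whole step comes with a reaction energy of -48.3 kcal/mol in free energy (harmonic, 1 atm) between the minima at the two ends of the path at ωB97M-V/def2-TZVP//B3LYP-D3(BJ)/def2-SVP in the gas phase.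

How high is the climb? One measure is a barrier in electronic energy above the separated molecules at B3LYP-D3(BJ)/def2-SVP in the gas phase that comes to 3.5 kcal/mol. The other measure is a barrier in free energy (harmonic, 1 atm) above the complex of the two partners at ωB97M-V/def2-TZVP//B3LYP-D3(BJ)/def2-SVP in the gas phase that comes to 20.3 kcal/mol. The blind forecast of 20.0 kcal/mol for the barrier in free energy (harmonic, 1 atm) above the complex of the two partners at ωB97M-V/def2-TZVP//B3LYP-D3(BJ)/def2-SVP in the gas phase lies 0.3 kcal/mol under the calculated value and counts as a hit.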